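Sulfur in `CSCC1CC1` carries two carbon groups: a methyl group and a cyclopropylmethyl group. The other partner, `[Cl:4][CH:9]1CCC1`, is a four-membered carbon ring with one chlorine on it. That chlorine is Cl4, and the ring carbon bearing it is C9, whose other neighbours are one hydrogen and two ring carbons. Neither partner carries a charge as drawn. The step as drawn: `C[S:1]CC1CC1.C1C[CH:9]([Cl:4])C1>>C[S@+:1](CC1CC1)[CH:9]1CCC1.[Cl-:4]`.

The step drawn here, read from left to right, is a bimolecular alkylation of a sulfide by an alkyl halide to a sulfonium salt.

Reading the drawing, S1-C9 forms and C9-Cl4 breaks. Sulfur ends up with three carbon neighbours and a positive charge, and chloride stands alone as an anion.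

What should this cost? The forecaster reasoned that the sulfide sulfur would be a good partner for a saturated carbon. It thought the cyclopropylmethyl arm would cost only a little near sulfur. Attack opposite chlorine would have to flatten C9 toward a trigonal arrangement. The forecaster argued that the small ring angle would resist this flattening. It expected a barrier raised by that resistance. For the overall energy, the forecaster reasoned that making ions from neutral partners would stay uphill in electronic energy even with solvent. It thought that a chloride leaving group would push the step further uphill. The forecaster concluded that the step would be endothermic.

Convention for these notes: barriers are counted from the separated molecules; unless something else is named they are given in electronic energy, in a conductor-like polarizable continuum model of acetonitrile, at ωB97M-V/def2-TZVP//B3LYP-D3(BJ)/ma-def2-SVP (with p functions on hydrogen); the geometries were optimised in that medium too.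

The calculation finds a 25.4 kcal/mol barrier in electronic energy above the separated molecules at ωB97M-V/def2-TZVP//B3LYP-D3(BJ)/ma-def2-SVP (with p functions on hydrogen) in a conductor-like polarizable continuum model of acetonitrile. As for that barrier, the blind forecast of 29.0 kcal/mol for the barrier in electronic energy above the separated molecules at ωB97M-V/def2-TZVP//B3LYP-D3(BJ)/ma-def2-SVP (with p functions on hydrogen) in a conductor-like polarizable continuum model of acetonitrile was 3.6 kcal/mol too high.

Next term on the list is zero-point energy, and with it the saddle point stands at a 24.9 kcal/mol barrier in electronic energy with zero-point energy above the separated molecules at ωB97M-V/def2-TZVP//B3LYP-D3(BJ)/ma-def2-SVP (with p functions on hydrogen) in a conductor-like polarizable continuum model of acetonitrile. The enthalpy of activation is the heat content of the saddle point minus that of the starting point, with zero-point and thermal terms included at constant pressure. Enthalpy brings a 25.3 kcal/mol barrier in enthalpy above the separated molecules at ωB97M-V/def2-TZVP//B3LYP-D3(BJ)/ma-def2-SVP (with p functions on hydrogen) in a conductor-like polarizable continuum model of acetonitrile. Free energy is the next kind, and here the step shows a 35.8 kcal/mol barrier in free energy (harmonic, 1 atm) above the separated molecules at ωB97M-V/def2-TZVP//B3LYP-D3(BJ)/ma-def2-SVP (with p functions on hydrogen) in a conductor-like polarizable continuum model of acetonitrile. The treatment of the low modes yields a 37.1 kcal/mol barrier in free energy (low modes after Grimme, 1 atm) above the separated molecules at ωB97M-V/def2-TZVP//B3LYP-D3(BJ)/ma-def2-SVP (with p functions on hydrogen) in a conductor-like polarizable continuum model of acetonitrile. Under the other standard state the harmonic treatment has a 33.9 kcal/mol barrier in free energy (harmonic, 1 M) above the separated molecules at ωB97M-V/def2-TZVP//B3LYP-D3(BJ)/ma-def2-SVP (with p functions on hydrogen) in a conductor-like polarizable continuum model of acetonitrile, and the low-mode treatment has a 35.2 kcal/mol barrier in free energy (low modes after Grimme, 1 M) above the separated molecules at ωB97M-V/def2-TZVP//B3LYP-D3(BJ)/ma-def2-SVP (with p functions on hydrogen) in a conductor-like polarizable continuum model of acetonitrile.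

Now the zero of the count. The two partners can first sit together as a complex, and the count can start there. That start gives a 28.6 kcal/mol barrier in electronic energy above the complex of the two partners at ωB97M-V/def2-TZVP//B3LYP-D3(BJ)/ma-def2-SVP (with p functions on hydrogen) in a conductor-like polarizable continuum model of acetonitrile. Its free-energy counterpart is a 30.4 kcal/mol barrier in free energy (harmonic, 1 atm) above the complex of the two partners at ωB97M-V/def2-TZVP//B3LYP-D3(BJ)/ma-def2-SVP (with p functions on hydrogen) in a conductor-like polarizable continuum model of acetonitrile. Counted from the complex of the two partners the barrier in electronic energy at B3LYP-D3(BJ)/ma-def2-SVP (with p functions on hydrogen) in a conductor-like polarizable continuum model of acetonitrile is 4.2 kcal/mol higher than counted from the separated molecules. One caution: in a basis of this size each partner borrows the other's basis functions once the two are close, which lowers the complex and the transition state by a few kcal/mol against the separated molecules (basis-set superposition).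

Last question: where does the step lead? The step has a reaction energy in electronic energy between the separate, relaxed molecules of the two sides at ωB97M-V/def2-TZVP//B3LYP-D3(BJ)/ma-def2-SVP (with p functions on hydrogen) in a conductor-like polarizable continuum model of acetonitrile that comes to -1.6 kcal/mol. The blind forecast of 8.0 kcal/mol for the reaction energy in electronic energy between the separate, relaxed molecules of the two sides at ωB97M-V/def2-TZVP//B3LYP-D3(BJ)/ma-def2-SVP (with p functions on hydrogen) in a conductor-like polarizable continuum model of acetonitrile was 9.6 kcal/mol too high. The path has a reaction energy in electronic energy between the minima at the two ends of the path at ωB97M-V/def2-TZVP//B3LYP-D3(BJ)/ma-def2-SVP (with p functions on hydrogen) in a conductor-like polarizable continuum model of acetonitrile that comes to -5.2 kcal/mol. The geometry level has a reaction energy in electronic energy between the minima at the two ends of the path at B3LYP-D3(BJ)/ma-def2-SVP (with p functions on hydrogen) in a conductor-like polarizable continuum model of acetonitrile that comes to -8.8 kcal/mol.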